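In `CCOc1cc[n:3]cc1` the ring nitrogen N3 carries no substituent, and an ethoxy group sits on the ring carbon opposite it. The ring has six members. In `COC(=O)[CH2:1][Br:2]` the methylene carbon C1 carries Br2 on one side and the ester group on the other. The reaction as drawn is `CCOc1cc[n:3]cc1.COC(=O)[CH2:1][Br:2]>>CCOc1cc[n+:3]([CH2:1]C(=O)OC)cc1.[Br-:2]`. The bond N3-C1 forms and C1-Br2 breaks, so N3 ends with a formal positive charge and Br2 leaves as bromide. The step drawn here, read from left to right, is a Menshutkin-type alkylation of an azine at nitrogen by an alkyl halide.

What would one expect from these groups alone? The forecaster reasoned that the ethoxy group would push electron density into the ring and raise the nucleophilicity of N3. It reasoned that the ester group next to C1 would make this an activated primary bromide. The forecaster expected the carbonyl beside C1 to stabilise the charge on that carbon in the transition state. It thought bromide a good leaving group. The forecaster expected a barrier in the range of activated alkyl halides and below that of a plain primary bromide. For the products the forecaster reasoned that a stabilised ring cation and a solvated bromide would lie below the separated molecules. It expected an exothermic reaction in electronic energy.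

How high is the climb? What follows is electronic energy at ωB97M-V/def2-TZVP on geometries from B3LYP-D3(BJ)/ma-def2-SVP (with p functions on hydrogen) in a conductor-like polarizable continuum model of acetonitrile wherever nothing else is named, with each barrier counted from the separated molecules; the geometries were optimised in that medium too. The step faces a barrier in electronic energy above the separated molecules at ωB97M-V/def2-TZVP//B3LYP-D3(BJ)/ma-def2-SVP (with p functions on hydrogen) in a conductor-like polarizable continuum model of acetonitrile that comes to 12.8 kcal/mol. The blind forecast of 16.0 kcal/mol for the barrier in electronic energy above the separated molecules at ωB97M-V/def2-TZVP//B3LYP-D3(BJ)/ma-def2-SVP (with p functions on hydrogen) in a conductor-like polarizable continuum model of acetonitrile came out 3.2 kcal/mol too high.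

What happens to the climb once the vibrations of the molecules are counted? Zero-point energy is the next kind, and the step shows a barrier in electronic energy with zero-point energy above the separated molecules at ωB97M-V/def2-TZVP//B3LYP-D3(BJ)/ma-def2-SVP (with p functions on hydrogen) in a conductor-like polarizable continuum model of acetonitrile that comes to 13.3 kcal/mol. Going from electronic energy to electronic energy with zero-point energy at B3LYP-D3(BJ)/ma-def2-SVP (with p functions on hydrogen) in a conductor-like polarizable continuum model of acetonitrile moves the barrier, counted from the separated molecules, by 0.5 kcal/mol, which counts as about the same. Enthalpy comes next, with a barrier in enthalpy above the separated molecules at ωB97M-V/def2-TZVP//B3LYP-D3(BJ)/ma-def2-SVP (with p functions on hydrogen) in a conductor-like polarizable continuum model of acetonitrile that comes to 13.5 kcal/mol. Going from electronic energy to enthalpy at B3LYP-D3(BJ)/ma-def2-SVP (with p functions on hydrogen) in a conductor-like polarizable continuum model of acetonitrile moves the barrier, counted from the separated molecules, by 0.7 kcal/mol, which counts as about the same.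

The free energy of activation is the Gibbs free energy of the saddle point minus that of the separated molecules at a given temperature and standard state, the quantity that enters the rate constant. With the harmonic treatment of all vibrations the step shows a barrier in free energy (harmonic, 1 atm) above the separated molecules at ωB97M-V/def2-TZVP//B3LYP-D3(BJ)/ma-def2-SVP (with p functions on hydrogen) in a conductor-like polarizable continuum model of acetonitrile that comes to 25.0 kcal/mol. Going from electronic energy to free energy (harmonic, 1 atm) at B3LYP-D3(BJ)/ma-def2-SVP (with p functions on hydrogen) in a conductor-like polarizable continuum model of acetonitrile raises the barrier, counted from the separated molecules, by 12.2 kcal/mol. The treatment of the low modes is the next choice. After Grimme the step shows a barrier in free energy (low modes after Grimme, 1 atm) above the separated molecules at ωB97M-V/def2-TZVP//B3LYP-D3(BJ)/ma-def2-SVP (with p functions on hydrogen) in a conductor-like polarizable continuum model of acetonitrile that comes to 26.5 kcal/mol.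

The standard state comes last. On the other standard state the harmonic treatment gives a barrier in free energy (harmonic, 1 M) above the separated molecules at ωB97M-V/def2-TZVP//B3LYP-D3(BJ)/ma-def2-SVP (with p functions on hydrogen) in a conductor-like polarizable continuum model of acetonitrile that comes to 23.1 kcal/mol. The low-mode treatment gives a barrier in free energy (low modes after Grimme, 1 M) above the separated molecules at ωB97M-V/def2-TZVP//B3LYP-D3(BJ)/ma-def2-SVP (with p functions on hydrogen) in a conductor-like polarizable continuum model of acetonitrile that comes to 24.6 kcal/mol.

Where does the step lead? The step has a reaction energy in electronic energy between the separate, relaxed molecules of the two sides at ωB97M-V/def2-TZVP//B3LYP-D3(BJ)/ma-def2-SVP (with p functions on hydrogen) in a conductor-like polarizable continuum model of acetonitrile that comes to -20.8 kcal/mol. The blind forecast of -10.0 kcal/mol for the reaction energy in electronic energy between the separate, relaxed molecules of the two sides at ωB97M-V/def2-TZVP//B3LYP-D3(BJ)/ma-def2-SVP (with p functions on hydrogen) in a conductor-like polarizable continuum model of acetonitrile came out 10.8 kcal/mol too high. The path has a reaction energy in electronic energy between the minima at the two ends of the path at ωB97M-V/def2-TZVP//B3LYP-D3(BJ)/ma-def2-SVP (with p functions on hydrogen) in a conductor-like polarizable continuum model of acetonitrile that comes to -23.7 kcal/mol. Its ends also give a reaction energy in electronic energy between the minima at the two ends of the path at B3LYP-D3(BJ)/ma-def2-SVP (with p functions on hydrogen) in a conductor-like polarizable continuum model of acetonitrile that comes to -27.9 kcal/mol.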